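Starting from `C[C:7]1=[CH:8][CH2:4][C:10](c2ccoc2)=[CH:9][CH2:5]1>>C[c:7]1[cH:8][cH:4][c:10](-c2ccoc2)[cH:9][cH:5]1.[H][H]`, three drawn bonds have to change: H4-H5 has to form, while H4-C4 and C5-H5 have to break. As drawn, from left to right, this step is a loss of dihydrogen from a cyclohexa-1,4-diene to an arene.

Look at the six-membered ring of the reactant. H4 is bonded to C4 and H5 to C5, and those two carbons stand opposite each other in the ring. The drawn double bonds are C8-C7 and C9-C10. The methyl group is on C7 and the furan ring is on C10. On the product side, those six carbons make up the arene ring, the methyl group and the furan ring stay where they were, and H4 and H5 leave as one molecule.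

As someone who makes molecules, I have three questions about this step. How high is the barrier for taking one hydrogen from each of those two carbons and joining them? How far does that number differ from level to level on the very same structures? And what is the energy balance between the diene and the arene plus dihydrogen at each level?

The saddle point and the minima on both sides were optimised at B3LYP-D3(BJ)/def2-SVP, and every other level recalculates the energy on those geometries. For the energies, what follows is electronic energy at B3LYP-D3(BJ)/def2-SVP in the gas phase wherever nothing else is named, with each barrier counted from the reactant at its lowest located minimum.

Take the two other levels in turn, beginning with the one that shares its functional name with the geometry's own level. Here, in electronic energy in the gas phase, the change from B3LYP-D3(BJ)/def2-SVP to B3LYP/6-31G(d)//B3LYP-D3(BJ)/def2-SVP raises the barrier, counted from the reactant at its lowest located minimum, by 4.8 kcal/mol (this shift includes the effect of dropping the dispersion correction). The other level changes the functional name and keeps the basis set. There, in electronic energy in the gas phase, the change from B3LYP-D3(BJ)/def2-SVP to PBE0-D3(BJ)/def2-SVP//B3LYP-D3(BJ)/def2-SVP moves the barrier, counted from the reactant at its lowest located minimum, by 0.1 kcal/mol, which counts as about the same.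

Now for the barriers themselves. In the calculation, level after level on the same structures (the saddle point and the minima on both sides, from B3LYP-D3(BJ)/def2-SVP), the barrier in electronic energy above the reactant at its lowest located minimum in the gas phase reads 47.4 kcal/mol at B3LYP-D3(BJ)/def2-SVP, 52.2 kcal/mol at B3LYP/6-31G(d) and 47.5 kcal/mol at PBE0-D3(BJ)/def2-SVP.

That leaves the balance between the two ends of the step. The diene and its products are separated by a reaction energy of 1.1 kcal/mol in electronic energy between the separate, relaxed molecules of the two sides at B3LYP-D3(BJ)/def2-SVP in the gas phase. Next comes a reaction energy of -0.7 kcal/mol in electronic energy between the separate, relaxed molecules of the two sides at B3LYP/6-31G(d)//B3LYP-D3(BJ)/def2-SVP in the gas phase. Last stands a reaction energy of 5.6 kcal/mol in electronic energy between the separate, relaxed molecules of the two sides at PBE0-D3(BJ)/def2-SVP//B3LYP-D3(BJ)/def2-SVP in the gas phase.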